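One bond has to be made and one broken in `C[S@H+:1][Si-:2](C1CCC1)C1CCC1>>C[S:1][SiH:2](C1CCC1)C1CCC1`. Si2-H1 forms. S1-H1 breaks. As drawn, from left to right, this step is a shift of a hydrogen from sulfur to silicon in the Lewis adduct of a silylene with a single thiol molecule, the second half of the insertion into the S-H bond, computed in the gas phase. In the reactant, S1 carries a methyl group, H1 and Si2, and the drawing gives S1 a formal positive charge. Si2 carries S1 and two carbon rings, and it bears a formal negative charge. Each of these rings has four carbon atoms. The drawn reactant has no bond between Si2 and H1. In the product, S1 carries the methyl group and Si2, with no formal charge. Si2 there carries S1, the former H1 and both rings, also with no formal charge. The two formal charges of the reactant cancel, so the molecule is neutral at both ends of the step. H1 is the one atom that changes its partner in the drawing, and it moves between two atoms that are already neighbours. The methyl group and both rings keep their attachments. S1 and Si2 stay joined on both sides of the arrow, and the drawing shows that link as a single bond each time. The drawing alone gives no energies and no bond changes along the way; these come from the calculation.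

For all that comes next, the level is B3LYP-D3(BJ)/def2-SVP in the gas phase, the energies are given in electronic energy and a barrier is counted from the minimum at the reactant end of the path, unless something else is named. The charges are IAO charges and the bond orders are of Wiberg's kind, in the IAO basis. The path has a single stage. The atoms to watch on the climb are H1 and its two neighbours, and the bonds to watch are Si2-H1 and S1-H1. 47% into the stretch of the path in which the bonds change, the electronic energy at B3LYP-D3(BJ)/def2-SVP in the gas phase stands at 9.9 kcal/mol above the minimum at the reactant end of the path; Si2-H1 is 1.83 Å long (bond order 0.33), S1-H1 is 1.48 Å long (0.63). Where does the transition state lie? The transition state comes at 59% of the stretch of the path in which the bonds change. How high does that saddle point stand? The calculation gives a barrier that comes to 10.7 kcal/mol above the minimum at the reactant end of the path, in electronic energy at B3LYP-D3(BJ)/def2-SVP in the gas phase, alongside a barrier that comes to 13.3 kcal/mol above the minimum at the reactant end of the path, in electronic energy at ωB97M-V/def2-TZVP//B3LYP-D3(BJ)/def2-SVP in the gas phase. How far have Si2-H1 and S1-H1 come on their way at that point? Early or late is judged here by the bond orders: on average the two forming and breaking bonds have come 53% of their way at the transition state (early under 40%, late over 60%), which makes it central; the place on the way, in per cent of the stretch, is a second measure. Beyond the transition state, the bonds to read are again Si2-H1 and S1-H1. 92% into the stretch of the path in which the bonds change, the electronic energy at B3LYP-D3(BJ)/def2-SVP in the gas phase stands at 4.4 kcal/mol above the minimum at the reactant end of the path; Si2-H1 is 1.53 Å long (bond order 0.82), S1-H1 is 1.98 Å long (0.14). From the point at 92% of that stretch the energy has 55.8 kcal/mol yet to fall to the minimum at the product end of the path. The step has a -51.4 kcal/mol reaction energy between the minima at the two ends of the path, in electronic energy at B3LYP-D3(BJ)/def2-SVP in the gas phase.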